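`[c:9]1([Cl:1])cc(Cl)c[cH:2][c:10]1-[c:4]1[n:8]n(Cc2ccccc2)[n:5][c:6]1-[c:7]1ccc(Cl)c[cH:11]1`

A: The moving part is the bond C4-C10, which joins the dichlorophenyl ring to the triazole ring. Here is the whole molecule: `[c:9]1([Cl:1])cc(Cl)c[cH:2][c:10]1-[c:4]1[n:8]n(Cc2ccccc2)[n:5][c:6]1-[c:7]1ccc(Cl)c[cH:11]1`

B: What does that bond do when it turns?

A: What happens here is the passage of two joined aromatic rings through one plane.

B: Which atoms flank it?

A: Next to the axis, C6 bears an aryl ring, N8 is bare, C9 bears a chlorine and C2 bears a hydrogen. The second chlorine of the dichlorophenyl ring sits opposite C10, the ring on C6 has its own chlorine opposite C7, and a benzyl group hangs on the triazole nitrogen between N5 and N8.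

B: Which way round does this turn go?

A: At the transition state C6 faces C2 and N8 faces C9.

B: Who supplied the numbers?

A: Both geometries and energies were taken from OrbMol v2, which is a neural network potential. Take the blind forecast first.

B: The forecaster worked from the drawing and the motion alone. The forecaster noted that a triazole ring splayed its outer bonds wide, which eased contacts compared with an ordinary biaryl. This passage looked like the better of the two, as it kept the chlorine away from the neighbouring aryl, though Cl1 beside N8 brought a real repulsion between the lone pairs of chlorine and nitrogen. H2 pointed toward the aryl on C6, and the forecaster reasoned that this ring had to swing toward perpendicular, giving up some of its own conjugation while acting as a soft gear that relieved part of the strain. The minimum was judged a compromise, with conjugation pulling the rings toward flatness and the ortho chlorine and vicinal aryl pushing them apart. Passing through the plane was thought to regain some conjugation and offset part of the penalties, leaving a modest barrier, clearly lower than in the opposite passage.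

A: Now the calculation. The zero is the first minimum, with gas-phase electronic energy. The turn meets a 6.0 kcal/mol barrier. The barrier comes from one starting conformer.

B: That gives the first verdict. For the barrier the forecast was 3.0 kcal/mol, 3.0 kcal/mol too low.

A: Start and end are drawn alike, and every bond stays in place. The end minus the start is 0.2 kcal/mol, too little to call one the lower.

B: How do the two rings travel?

A: The twist of one ring against the other is about 70° before the turn, 1° at the saddle and about 65° after the turn. At the saddle point the torsion angle C6-C4-C10-C9 comes to 179°.

B: That gives the second verdict. For the twist at the start the guess was 50°, about 20° too narrow.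

A: The frame around the moving bond can be read next. C4-C10 goes from 1.47 Å through 1.48 Å in the transition state to 1.47 Å. The angle C6-C4-C10 passes from 129° through 130° at the saddle to 129°.

B: Which atoms meet at the top of the turn?

A: On the edge where C6 faces C2, the closest contact at the saddle point is C7···H2 at 2.34 Å. On the edge where N8 faces C9, the closest contact at the saddle point is N8···Cl1 at 2.90 Å.

B: What does the ring on C6 do meanwhile?

A: The group joined through C7-C6 turns as well.

B: What stands behind these energies?

A: The potential aims to copy ωB97M-V/def2-TZVPD.

B: What about the opposite passage from the forecast?

A: The passage with C6 facing C9 was not computed.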